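`C[CH:6](O)[CH:7](C)[NH2:4].[H]/[N:8]=[CH:1]/C`

The bonds of this step change in a ring of six reacting atoms at the saddle point, C6, C7, N4, H4, N8 and C1, and the reaction as drawn is `C[CH:6](O)[CH:7](C)[NH2:4].[H]/[N:8]=[CH:1]/C>>[H]/[N:4]=[CH:7]\C.C[CH:1]([NH2:8])[CH:6](C)O`. The steps classed with this one are steps that start from two molecules, taken from a public data set and computed anew; they share one pattern of bonds with it: a carbon-carbon bond forms, a hydrogen-nitrogen bond forms, a carbon-carbon bond breaks, a hydrogen-nitrogen bond breaks, a carbon-nitrogen single bond becomes a double bond and a carbon-nitrogen double bond becomes a single bond. Membership goes by the changing bonds and by which of them share an atom, not by what else the molecules bear; the largest member has 10 non-hydrogen atoms. One molecule, `CC(N)C(C)O`, is an amino alcohol with a chain of four carbons. Its two inner carbons are the reacting ones: C6 bears a hydroxyl group, a methyl group and one hydrogen, and C7 bears the amino nitrogen N4, a methyl group and one hydrogen. N4 carries two hydrogens, and one of them is H4. The other molecule, `[H]/[N:8]=[CH:1]/C`, is the parent imine of acetaldehyde: C1 bears a methyl group and one hydrogen and is double-bonded to N8, which bears one hydrogen. C6-C7 breaks and C6-C1 forms, so the carbon with the hydroxyl group passes from C7 to C1. H4-N4 breaks and N8-H4 forms, so H4 passes from one nitrogen to the other. C7-N4 rises to a double bond and C1-N8 drops to a single bond. The new imine, `[H]/[N:4]=[CH:7]\C`, has a methyl group and one hydrogen on C7 and one hydrogen on N4. The new amino alcohol, `CC(N)C(C)O`, has a methyl group, one hydrogen, C6 and the amino nitrogen N8 on C1, and N8 now carries two hydrogens. The two barriers are taken from the separated molecules; one level serves throughout, B3LYP-D3(BJ)/def2-SVP, for geometries and harmonic frequencies too; free energies are for ideal gases at 1 atm each, 298.15 K; in this class two molecules meet at the saddle point. The Gibbs free energy of activation is the electronic barrier plus the changes in zero-point energy and thermal enthalpy, plus the entropy term, which is minus the temperature times the change in entropy. In electronic energy the barrier is 66.9 kcal/mol, in free energy 77.0 kcal/mol: this step's correction comes to +10.1 kcal/mol. +12.3 kcal/mol is the entropy term by itself: where two molecules moved and turned freely, one unit does so at the saddle point, and the rest has become vibration. Four in five of 91 counted steps of the class show a correction from +8.4 kcal/mol to +11.7 kcal/mol, median +10.5 kcal/mol; this step's correction lies inside that range. An estimate for a further step of the class: its electronic barrier and 10.5 kcal/mol on top, give or take 2.1 kcal/mol; at least four counted steps in five bear that out. Here: 77.4 kcal/mol by the sum, 77.0 kcal/mol by the calculation: 0.4 kcal/mol apart, inside the margin. This step's electronic barrier is better taken from ωB97M-V/def2-TZVP, which on the same geometries gives 80.0 kcal/mol.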